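`Fc1ccc([C:7]#[N+:9][CH2-:6])cc1.Fc1ccc([C:3]#[CH:8])cc1>>Fc1ccc([C:7]2=[N:9][CH2:6][CH:8]=[C:3]2c2ccc(F)cc2)cc1`

`Fc1ccc([C:7]#[N+:9][CH2-:6])cc1.COB(OC)[C:3]#[CH:8]>>COB(OC)[C:3]1=[CH:8][CH2:6][N:9]=[C:7]1c1ccc(F)cc1`

Taken from left to right as drawn, the one reaction is a 1,3-dipolar cycloaddition of a nitrile ylide to an alkyne and so is the other.

Same in both, the 4-fluorophenyl member and the dimethoxyboryl member: the nitrile ylide on the left-hand side, with a 4-fluorophenyl ring on C7, a triple bond from C7 to N9, and N9 joined to the methylene carbon C6. Formal charges there: plus on N9, minus on C6. The second molecule on the left-hand side is a terminal alkyne, C3 triply bonded to C8, with one hydrogen on C8. Each right-hand side is one molecule, a five-membered ring of C7, N9, C6, C8 and C3, with no formal charges.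

Two bonds form in both members: C7-C3 and C6-C8. No bond breaks outright. C3-C8 is triple on the left-hand side and double on the right-hand side, and the link between C7 and N9 is likewise triple on the left-hand side and double on the right-hand side.

The one changed group sits on C3. In the 4-fluorophenyl member it is a second 4-fluorophenyl ring. In the dimethoxyboryl member it is a boron atom carrying two methoxy groups, attached to C3 through the boron. On both sides of both reactions the group stands directly on C3, an atom whose bonds change: at the substituted alkyne carbon on the left-hand side, and at the ring carbon between C7 and C8 on the right-hand side.

Right-hand side less left-hand side, taken between the separate, relaxed molecules of the two sides: that is either member's reaction energy; neither the level nor the medium changes: each number is a reaction energy at B3LYP-D3(BJ)/def2-SVP in the gas phase; lower means more negative or less positive, and a lower member is named only where the two differ by more than 1.0 kcal/mol; the same structures, optimised at B3LYP-D3(BJ)/def2-SVP, are used for both kinds of energy, and the harmonic frequencies come from that level; free energy is meant at 298.15 K, with each molecule as an ideal gas at 1 atm; two molecules end as one in both reactions: translation and rotation are given up for vibration, a loss of entropy that the free energy counts and the electronic energy does not.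

In electronic energy the reaction energy of the 4-fluorophenyl member is -90.8 kcal/mol and that of the dimethoxyboryl member -88.0 kcal/mol; the 4-fluorophenyl member's reaction energy is the lower of the two, by 2.8 kcal/mol.

The 4-fluorophenyl member has a reaction energy of -71.8 kcal/mol in free energy, the dimethoxyboryl member one of -68.2 kcal/mol: a difference of 3.6 kcal/mol, and the 4-fluorophenyl member lies lower.

The difference, the dimethoxyboryl member's reaction energy less the 4-fluorophenyl member's, is itself a reaction energy: that of a formal exchange, the dimethoxyboryl member's reaction run forwards and the 4-fluorophenyl member's run backwards.

From electronic energy to free energy, +19.0 kcal/mol is the shift of the 4-fluorophenyl member's reaction energy and +19.8 kcal/mol that of the dimethoxyboryl member's: the difference goes from +2.8 kcal/mol to +3.6 kcal/mol, a change of 0.8 kcal/mol.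

From 187 reactions of this class 175 pairs were formed and counted: a pair's difference changes by a median of 0.4 kcal/mol, against 19.3 kcal/mol for a reaction energy alone, both as sizes; in eight pairs out of ten the change is 0.8 kcal/mol or less; for the 99 pairs that can be ranked in electronic energy, the ranking in free energy is the same in 82, reversed in none and too close to call in 17; that count includes this pair.

Given a further pair from this class, carry the difference in electronic energy over unchanged; eight times out of ten the difference in free energy lies within 0.8 kcal/mol of that; in 82 of the 99 ranked pairs the lower member stays the same; the 0.4 kcal/mol of a difference compares with 19.3 kcal/mol for a reaction energy on its own: at least double; agreement between the two settings is counted; the accuracy of the harmonic treatment is a separate matter.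

Carried over unchanged, this pair's difference would be off by 0.8 kcal/mol, within the 0.8 kcal/mol allowed; the 4-fluorophenyl member stays the lower member, in electronic energy and in free energy.

How often such an estimate holds was counted on some computed cases of the class; for further cases it may hold less often.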